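In `O=[C:5]1[N:4]=[CH:7]O[CH2:2]1>>O=[C:5]=[N:4][CH:7]1O[CH2:2]1`, the bond C2-C7 has to be made and the bond C2-C5 has to be broken. Its class: steps of two public data sets, computed anew, in which bonds between the same elements form, break and change their order in the same pattern. The reactant is an oxazolone, a five-membered ring built from C2, C5, N4, C7 and one oxygen atom. C5 is a carbonyl carbon: it bears an oxygen atom outside the ring and is bonded to C2 and N4. N4 carries no hydrogen and has a single bond to C5 and a double bond to C7. C7 bears one hydrogen and is bonded to the ring oxygen. That oxygen links C7 to C2, and C2 is a methylene carbon bonded to the ring oxygen and to C5. The carbonyl oxygen is the only group on the ring beyond these hydrogens, and no atom carries a formal charge on either side of the arrow. Both sides hold the same atoms, so the step is a rearrangement of one molecule. Two further bonds change as drawn: C5-N4 rises to a double bond and C7-N4 drops to a single bond. The ring oxygen stays bonded to both C2 and C7. At the saddle point, the reacting atoms C2, C5, N4 and C7 form a ring of four atoms. New in the product is a three-membered oxirane ring of C2, C7 and the oxygen atom, and C7 now bears an isocyanate group, in which C5 has two double bonds and no bond to carbon. Barriers from the minimum at the reactant end of the path, in electronic energy, in the gas phase, on geometries optimised at B3LYP-D3(BJ)/def2-SVP. This step's barrier reads 83.2 kcal/mol at M06-2X/def2-TZVP and 84.0 kcal/mol at ωB97M-V/def2-TZVP, a move by +0.8 kcal/mol. In its class, 135 steps computed alike, the same change comes to +0.7 kcal/mol in the median and to between -1.7 kcal/mol and +2.5 kcal/mol in eight of ten: this step lies inside that span. Add the class's median to a barrier at M06-2X/def2-TZVP: in eight of ten or more of these steps the sum lay within 2.4 kcal/mol of the barrier at ωB97M-V/def2-TZVP; on a next step of the class allow for as much. For this step too the sum came within the allowance: 83.9 kcal/mol, 0.1 kcal/mol from its barrier at ωB97M-V/def2-TZVP; without the median added the miss is 0.8 kcal/mol; this step is itself among the 135 steps counted.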